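I start with what is drawn. The reactant is `C#[C:8][O:5]C/[C:2](C)=[CH:3]/O`. O5 is an ether oxygen. On one side it holds C8, which is one end of a terminal alkyne. On the other side it holds a methylene group, and that methylene is joined to C2. C2 carries a methyl group and is doubly bonded to C3. C3 carries one hydrogen and a hydroxyl group.

The product is `C#[C:8][CH:3](O)[C:2]1(C)C[O:5]1`. I compare the two drawings atom by atom. C3-C8 forms. C2-O5 forms. O5-C8 breaks. C2-C3 drops to a single bond. O5, the methylene carbon and C2 now make a ring of three atoms. The alkynyl group has moved from oxygen to the carbon that bears the hydroxyl group. At the transition state the reacting atoms C2, C3, C8 and O5 form a ring of four atoms.

What would one expect from the drawings alone? The forecaster reasoned that C8 and C3 both look electrophilic, so that the two carbons should not attract one another. The forecaster argued that this mismatch should make the barrier high, well above that of ordinary sigmatropic shifts. It also expected a cost for building the small ring and for carrying a linear alkynyl unit across a short gap. The forecaster thought that O5 could begin to close onto C2 while the alkynyl group was still attached. So it expected C2-O5 to change before C3-C8. The forecaster pictured an oxonium-like arrangement, after which the alkynyl carbon would let go of oxygen and land on C3. It expected two stages over one saddle point. The transition state should sit in the middle, with C8 roughly midway between O5 and C3.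

Now I walk the path. Two conventions come before any number. For the energies, unless something else is named, an energy here is an electronic energy at B3LYP-D3(BJ)/def2-SVP in the gas phase, and a barrier is counted from the minimum at the reactant end of the path. For the bonds, the bond orders are of Wiberg's kind, in the IAO basis.

I stop in the middle of the stretch and look at the three bonds around C8 and O5. In the calculation, 50% into the stretch of the path in which the bonds change, the electronic energy at B3LYP-D3(BJ)/def2-SVP in the gas phase stands at 66.1 kcal/mol above the minimum at the reactant end of the path; C3-C8 is 1.59 Å long (bond order 0.83), C2-O5 is 1.98 Å long (0.24), O5-C8 is 1.48 Å long (0.83).

Now the sequence. The blind forecast that C2-O5 would change before C3-C8 along the path does not hold: along the path C2-O5 lags behind C3-C8. What about the bond that has to go? Along the path O5-C8 lags behind C3-C8. And the two bonds at O5, side by side: along the path C2-O5 and O5-C8 change together.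

Where is the top? The transition state lies at 62% of the stretch of the path in which the bonds change. The blind forecast that the transition state would be central does not hold: judged by how far the bond changes have come, the transition state is late.

How many phases does this motion have? On the form of the path, the forecast that the path would run in two stages does not hold: the path has a single stage.

Next I ask how high the top is. The climb comes out as a barrier of 70.5 kcal/mol in electronic energy above the minimum at the reactant end of the path at B3LYP-D3(BJ)/def2-SVP in the gas phase. A single-point check on the same geometry yields a barrier of 68.8 kcal/mol in electronic energy above the minimum at the reactant end of the path at ωB97M-V/def2-TZVP//B3LYP-D3(BJ)/def2-SVP in the gas phase. As for the height, the blind forecast of 42.0 kcal/mol for the barrier in electronic energy above the minimum at the reactant end of the path at B3LYP-D3(BJ)/def2-SVP in the gas phase lies 28.5 kcal/mol under the calculated value.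

One more stop, at the product end. I look at whether the three-membered ring is closed and where C8 stands relative to O5. There, 99% into the stretch of the path in which the bonds change, the electronic energy at B3LYP-D3(BJ)/def2-SVP in the gas phase stands at 35.1 kcal/mol above the minimum at the reactant end of the path; C3-C8 is 1.48 Å long (bond order 1.01), C2-O5 is 1.50 Å long (0.86), O5-C8 is 2.05 Å long (0.11).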